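Start with the groups around the reacting atoms, as you can read them off the drawing: `COC(=O)[C:6]1=[C:7](c2ccc(Cl)cc2)[N:2](C)[C:9](=[O:8])[C:5]1=[O:1]>>COC(=O)[C:6](/[C:7](c1ccc(Cl)cc1)=[N:2]/C)=[C:5]=[O:1].[C-:9]#[O+:8]`. The step drawn here, read from left to right, is a loss of carbon monoxide from a pyrrole-2,3-dione to an imidoylketene.

What do you see in the reactant? You see a five-membered ring of N2, C9, C5, C6 and C7. N2 bears a methyl group and is bonded to both C9 and C7. C9 carries O8 as its carbonyl oxygen, which makes it an amide carbon. It is bonded directly to C5, a ketone carbon that carries O1. C6 bears the methyl ester group, C7 bears the chlorophenyl group, and a double bond joins C6 and C7.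

Which atom leaves the ring? C9 does, and it takes O8 with it. C9 has two ring bonds to give up: N2-C9 breaks, and C9-C5 breaks. Those are the two bonds the step loses, and the ring is open once both are gone. C9 and O8 leave as carbon monoxide, `[C-]#[O+]`, and C9-O8 rises to a triple bond.

What is new in the open chain, `C/[N:2]=[C:7](/[C:6](=[C:5]=[O:1])C(=O)OC)c1ccc(Cl)cc1`? N2-C7 rises to a double bond, and this is the new imine, with the methyl group on its nitrogen and the chlorophenyl group on its carbon. C5-C6 rises to a double bond, and the ketene now runs from C6 through C5 to O1, with the ester group on C6. C6-C7 drops to a single bond, the link between the imine carbon and the ketene.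

In this class one molecule passes through the saddle point; its barriers here are measured from the reactant at its lowest located minimum, at B3LYP-D3(BJ)/def2-SVP, on that level's own geometries and harmonic frequencies, the gas ideal at 1 atm, 298.15 K. Three terms lead from the electronic barrier to the free energy of activation: zero-point energy, thermal enthalpy, and minus the temperature times the entropy, each as a change. In free energy the barrier of this step reads 41.5 kcal/mol, in electronic energy 45.8 kcal/mol: they differ by the correction, -4.3 kcal/mol. The entropy term alone comes to -1.6 kcal/mol: a single molecule keeps its translation and nearly all its rotation on the way to the saddle point. The class is counted over 220 steps: their median correction is -4.9 kcal/mol, and four in five of them fall between -5.5 kcal/mol and -4.2 kcal/mol; the step told here lies inside that range. With 4.9 kcal/mol taken off, the electronic barrier met the barrier in free energy within 0.7 kcal/mol in at least four of five counted steps; the same serves for a further step of the class. Applied here the rule yields 40.9 kcal/mol, the calculation 41.5 kcal/mol; that leaves 0.6 kcal/mol, which is inside the margin.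

How often such an estimate holds was counted on some computed cases of the class; for further cases it may hold less often.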